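`C=C[N:5]=[N+:1]=[N-:4].CC(=O)OCC[C:2]#[CH:7]>>C=C[n:5]1[n:1][n:4][c:2](CCOC(C)=O)[cH:7]1`

`C=C[N:5]=[N+:1]=[N-:4].COC(=O)OC[C:2]#[CH:7]>>C=C[n:5]1[n:1][n:4][c:2](COC(=O)OC)[cH:7]1`

As drawn, from left to right, either reaction is a 1,3-dipolar cycloaddition of an azide to an alkyne.

The azide stays the same in both the acetoxymethyl member and the methoxycarbonyloxy member: vinyl azide, a vinyl group on a chain of three nitrogens, N5, N1 and N4, with N4 at the free end. Each alkyne is terminal: C7 carries a hydrogen and C2 carries a methylene carbon. Two bonds form, N5-C7 and N4-C2, and they join the ends of the azide chain to the two alkyne carbons. No bond breaks as drawn; the C7-C2 triple bond of the alkyne ends up as a bond of the ring. The one thing changed is the group on the methylene attached to C2. In the acetoxymethyl member that group is acetoxymethyl, and the chain runs on through a second methylene to the oxygen of an acetate ester. In the methoxycarbonyloxy member it is methoxycarbonyloxy, and the methylene is bonded straight to the oxygen of a methyl carbonate. The changed group therefore sits off the reacting atoms, with that methylene between it and C2. Each product is a triazole, a five-membered ring of three nitrogens and two carbons. The vinyl group stays on N5, the side chain on C2 and the hydrogen on C7.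

Each structure is the one optimised in the gas phase, with the solvent model added by a single-point calculation; at 1.0 kcal/mol or less a gap counts as too close to call; the two barriers have the same kind of zero: the separated molecules; every barrier below is an electronic energy at B3LYP-D3(BJ)/def2-SVP. For the acetoxymethyl member the barrier in the gas phase is 14.2 kcal/mol, for the methoxycarbonyloxy member it is 12.5 kcal/mol; the methoxycarbonyloxy member's is the lower by 1.7 kcal/mol. In a conductor-like polarizable continuum model of acetonitrile, the acetoxymethyl member has a barrier of 15.6 kcal/mol and the methoxycarbonyloxy member one of 14.2 kcal/mol: the two lie 1.4 kcal/mol apart, and the methoxycarbonyloxy member has the lower barrier. The acetoxymethyl member's barrier moves by +1.4 kcal/mol from the gas phase to the conductor-like model of acetonitrile, the methoxycarbonyloxy member's by +1.7 kcal/mol; with its sign, as the methoxycarbonyloxy member's barrier less the acetoxymethyl member's, the gap reads -1.7 kcal/mol and then -1.4 kcal/mol: a move of 0.3 kcal/mol. Over 420 counted pairs, made of 327 reactions of this class, by size, the median move is 2.0 kcal/mol for a barrier and 0.3 kcal/mol for a gap, and eight gaps of ten move by 0.8 kcal/mol or less; 226 of the pairs have a gap that is called in the gas phase: in the conductor-like model of acetonitrile the order is kept in 185 of these, turned round in none and too close to call in 41; this pair is among those counted. When a further pair of the class is taken up, the gap in the conductor-like model of acetonitrile is usually found within 0.8 kcal/mol of the gap in the gas phase; a single barrier is another matter: its median move, 2.0 kcal/mol, is at least twice the gap's, 0.3 kcal/mol; these numbers leave aside how near the continuum model comes to the truth. This pair's own move of the gap, 0.3 kcal/mol, lies within the 0.8 kcal/mol that covers eight cases of ten; the order of the two holds, with the methoxycarbonyloxy member the lower in the gas phase as in the conductor-like model of acetonitrile.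

How often such an estimate holds was counted on some computed cases of the class; for further cases it may hold less often.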